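How high is the barrier for this step, and which number should I call "the barrier"?

Let us read the drawing first: `C[c:5]1[n:9][n:7][cH:3][n:11][n:4]1.CC(C)/[CH:10]=[CH:8]/[N+](=O)[O-]>>CC(C)[C@@H:10]1[C@@:5]2(C)[N:9]=[N:7][C@H:3]([N:11]=[N:4]2)[C@H:8]1[N+](=O)[O-]`. In the ring, C5 carries the methyl group and stands between N4 and N9. C3 sits opposite it, carries a hydrogen and stands between N7 and N11. On the alkene, C10 bears the isopropyl group and C8 bears the nitro group. Two bonds form, C5-C10 and C3-C8. C10-C8 drops to a single bond, and N4-N11 and N9-N7 rise to double bonds. As drawn, from left to right, this step is a Diels-Alder reaction of an azine with an alkene.

Now look at what the structures alone suggest. The forecaster reasoned that the ring and the nitro-bearing alkene were both electron-poor, so their orbital match should be poor. It reasoned that C3 would be the most electrophilic ring carbon, and mistook C10 for the nucleophilic end, though the nitro group makes C10 the alkene's electrophilic end. On that mistaken premise, the polar preference should pair C3 with C10, and this path would be the mismatched one. It expected the methyl group on C5 and the isopropyl group on C10 to add to the cost. The forecaster expected these effects to push the barrier up. For the reaction energy, the forecaster reasoned that trading two pi bonds for two sigma bonds would be strongly favourable. It expected the loss of the ring's stabilization and the cost of the bicyclic frame to give part of that back. The adduct should still lie below the separated molecules.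

Your second question comes next, since one saddle point can carry several correct numbers. Before any value, one convention: unless something else is named, an energy here is an electronic energy at ωB97M-V/def2-TZVP on geometries from B3LYP-D3(BJ)/def2-SVP in the gas phase, and a barrier is counted from the separated molecules. For this saddle point the calculation finds an 18.7 kcal/mol barrier in electronic energy above the separated molecules at ωB97M-V/def2-TZVP//B3LYP-D3(BJ)/def2-SVP in the gas phase. The blind forecast of 29.0 kcal/mol for the barrier in electronic energy above the separated molecules at ωB97M-V/def2-TZVP//B3LYP-D3(BJ)/def2-SVP in the gas phase lies 10.3 kcal/mol over the calculated value.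

The level of theory is the next thing to vary, with the structures left as they are. On the geometries optimised at B3LYP-D3(BJ)/def2-SVP, the saddle point's and those of the minima on both sides, the barrier in electronic energy above the separated molecules in the gas phase comes to 14.0 kcal/mol at B3LYP-D3(BJ)/def2-SVP, 13.6 kcal/mol at B3LYP-D3(BJ)/6-31G(d), 14.4 kcal/mol at M06-2X/6-31G(d), 18.5 kcal/mol at ωB97X-D/6-311+G(d,p) and 18.7 kcal/mol at ωB97M-V/def2-TZVP. Each of the following comparisons starts from the level that supplied the geometries. In electronic energy in the gas phase, the change from B3LYP-D3(BJ)/def2-SVP to B3LYP-D3(BJ)/6-31G(d)//B3LYP-D3(BJ)/def2-SVP moves the barrier, counted from the separated molecules, by 0.4 kcal/mol, which counts as about the same. The second comparison has the same form: in electronic energy in the gas phase, the change from B3LYP-D3(BJ)/def2-SVP to M06-2X/6-31G(d)//B3LYP-D3(BJ)/def2-SVP moves the barrier, counted from the separated molecules, by 0.4 kcal/mol, which counts as about the same. The third reads differently: in electronic energy in the gas phase, the change from B3LYP-D3(BJ)/def2-SVP to ωB97X-D/6-311+G(d,p)//B3LYP-D3(BJ)/def2-SVP raises the barrier, counted from the separated molecules, by 4.5 kcal/mol.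

That leaves the place where the step leads. The step shows a reaction energy in electronic energy between the minima at the two ends of the path at ωB97M-V/def2-TZVP//B3LYP-D3(BJ)/def2-SVP in the gas phase that comes to -16.4 kcal/mol. The geometry's level shows a reaction energy in electronic energy between the minima at the two ends of the path at B3LYP-D3(BJ)/def2-SVP in the gas phase that comes to -11.0 kcal/mol. The separated molecules show a reaction energy in electronic energy between the separate, relaxed molecules of the two sides at ωB97M-V/def2-TZVP//B3LYP-D3(BJ)/def2-SVP in the gas phase that comes to -21.8 kcal/mol. The blind forecast of -20.0 kcal/mol for the reaction energy in electronic energy between the separate, relaxed molecules of the two sides at ωB97M-V/def2-TZVP//B3LYP-D3(BJ)/def2-SVP in the gas phase lies 1.8 kcal/mol over the calculated value and counts as a hit.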